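The forecaster's first thought went to the drawing itself, `C1CC1[N+:8](=[CH2:9])[O-:1].Fc1ccccc1[C:3]#[CH:5]>>Fc1ccccc1[C:3]1=[CH:5][O:1][N:8](C2CC2)[CH2:9]1`. As drawn, from left to right, this step is a 1,3-dipolar cycloaddition of a nitrone to an alkyne. Partner A is `[CH2:9]=[N+:8]([O-:1])C1CC1`, which bears O1, N8 and C9, and partner B is `[CH:5]#[C:3]c1ccccc1F`, which bears C3 and C5. To the forecaster, the unsubstituted carbon C9 of partner A marked a small dipole that should be quite reactive. The forecaster judged the cyclopropyl group on N8 to be only a mild donor.

The drawing itself settles the connectivity. In partner A, N8 carries the cyclopropyl ring and the formal positive charge, with a double bond to C9 and a single bond to O1, which bears the formal negative charge. In partner B, C3 carries an aryl ring with fluorine on the ring position next to the alkyne, and C5 is the terminal carbon with its hydrogen. Two bonds form, C9-C3 and O1-C5, and they close a five-membered ring of C3, C5, O1, N8 and C9. In that ring C9-N8 drops to a single bond, C3-C5 is drawn as a double bond, and the formal charges are gone.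

The forecaster reasoned that the aryl ring should lower the empty orbital of the alkyne, and it reasoned that the fluorine should withdraw charge inductively. The forecaster assumed that the alkyne orbital would be largest at the terminal carbon and that the oxygen would be the more nucleophilic end. It expected an acceptable electronic match from this pairing. It also expected a cost at the aryl-bearing carbon C3 and a loss of aryl conjugation to offset part of that match. The forecaster inferred its figure for the barrier above the complex from this balance. The forecaster expected O1-C5 to be slightly shorter than C9-C3 at the transition state because the new carbon-carbon bond would form at the aryl-bearing carbon. The forecaster reasoned that the step would be strongly exergonic, and it expected the distortion of the alkyne to keep the saddle point from lying very early; it concluded that the transition state would be central.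

The calculated path can now be taken up question by question. In outline, the path has a single stage. Energies come next. The setting, unless another is named: free energy (harmonic, 1 M), ωB97X-D/def2-TZVP//B3LYP-D3(BJ)/def2-SVP, the gas phase, with a barrier measured from the complex of the two partners. The calculation gives the step a 24.0 kcal/mol barrier in free energy (harmonic, 1 M) above the complex of the two partners at ωB97X-D/def2-TZVP//B3LYP-D3(BJ)/def2-SVP in the gas phase. The blind forecast of 27.0 kcal/mol for the barrier in free energy (harmonic, 1 M) above the complex of the two partners at ωB97X-D/def2-TZVP//B3LYP-D3(BJ)/def2-SVP in the gas phase turned out 3.0 kcal/mol too high. The path then ends with a reaction energy that comes to -33.9 kcal/mol in free energy (harmonic, 1 M) between the minima at the two ends of the path at ωB97X-D/def2-TZVP//B3LYP-D3(BJ)/def2-SVP in the gas phase. For the frontier orbitals of the two partners, the gap from the HOMO of partner B to the LUMO of partner A at B3LYP-D3(BJ)/def2-SVP, 5.9 eV, is larger than the gap from the HOMO of partner A to the LUMO of partner B at B3LYP-D3(BJ)/def2-SVP, 4.9 eV.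

The geometry of the saddle point comes next, one new bond at a time. On the carbon-carbon side, the optimised structure has C9-C3 measuring 2.21 Å at the transition state. The forecast of 2.25 Å for C9-C3 turned out 0.04 Å too long, which counts as a hit. The oxygen side of the ring shows O1-C5 measuring 2.02 Å. The forecast of 2.20 Å for O1-C5 turned out 0.18 Å too long. The finished ring has C9-C3 measuring 1.52 Å at the product end of the path and O1-C5 measuring 1.35 Å.

Bond orders and charges give a second view of the same structure. The bond orders are of Wiberg's kind, in the IAO basis and the charges are IAO charges, at B3LYP-D3(BJ)/def2-SVP. The two new bonds carry a C9-C3 bond order of 0.33 at the transition state and an O1-C5 bond order of 0.37. Within the old framework, the same structure has a C9-N8 bond order of 1.40, a C3-C5 bond order of 2.41 and an N8-O1 bond order of 1.21. Between the partners, partner A has given up 0.07 e of charge at the transition state, and partner B has taken up 0.07 e of charge at the transition state. The aryl-bearing alkyne carbon starts as C3 with a charge of -0.05 e at the reactant end of the path and comes to the saddle point as C3 with a charge of -0.10 e at the transition state. Its terminal neighbour starts as C5 with a charge of -0.20 e at the reactant end of the path and comes to the saddle point as C5 with a charge of -0.13 e at the transition state. In terms of progress, C9-C3 stands at 33% of its change in bond order, and O1-C5 stands at 33% of its change in bond order. C9-C3 and O1-C5 are about equally far along at the transition state. The blind forecast that the transition state would be central does not hold: the saddle point is early.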